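Start with what the drawing shows. In `[CH:9]#[N+:1][NH-:2]` the three reacting atoms lie in a row: C9 bears one hydrogen, N1 in the middle bears the formal positive charge, and N2 at the other end bears one hydrogen and the formal negative charge. In `C[C:8]#[C:5]CO` the triple bond joins C8 and C5. A methyl group sits on C8, a hydroxymethyl group on C5. The product is `C[c:8]1[nH:2][n:1][cH:9][c:5]1CO`, a ring of five atoms as drawn, in which the methyl group still stands on C8 and the hydroxymethyl group on C5.

What has to change to get there? C9-C5 forms and N2-C8 forms, two new bonds, each joining one end of the three-atom partner to one alkyne carbon. At the saddle point the reacting atoms form a ring of five atoms: C9, N1, N2, C8 and C5.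

A sceptic now asks what a barrier for this step is worth before the method behind it is named. Which level found the geometries? What is the zero of the climb? The convention comes before any energy: barriers are counted from the separated molecules; unless something else is named they are given in electronic energy, in the gas phase, at B3LYP-D3(BJ)/def2-SVP. The saddle point and the minima on both sides were optimised at that level, and every other level is a single point on those structures.

How far does the number depend on the choice of level? Take the other two levels in turn. For one of them, going from B3LYP-D3(BJ)/def2-SVP to M06-2X/6-311+G(d,p)//B3LYP-D3(BJ)/def2-SVP, in electronic energy in the gas phase, raises the barrier, counted from the separated molecules, by 2.4 kcal/mol. For the other, going from B3LYP-D3(BJ)/def2-SVP to PBE0-D3(BJ)/def2-TZVP//B3LYP-D3(BJ)/def2-SVP, in electronic energy in the gas phase, raises the barrier, counted from the separated molecules, by 1.2 kcal/mol.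

With the shifts known, how high is the climb itself at each level? In the same order of levels, on the geometries optimised at B3LYP-D3(BJ)/def2-SVP, the saddle point's and those of the minima on both sides, the barrier in electronic energy above the separated molecules in the gas phase comes to 7.0 kcal/mol at B3LYP-D3(BJ)/def2-SVP, 9.4 kcal/mol at M06-2X/6-311+G(d,p) and 8.2 kcal/mol at PBE0-D3(BJ)/def2-TZVP.

What does the step give back once the ring is closed? At the geometry's own level the calculation finds a reaction energy in electronic energy between the separate, relaxed molecules of the two sides at B3LYP-D3(BJ)/def2-SVP in the gas phase that comes to -109.6 kcal/mol. The next level yields a reaction energy in electronic energy between the separate, relaxed molecules of the two sides at M06-2X/6-311+G(d,p)//B3LYP-D3(BJ)/def2-SVP in the gas phase that comes to -109.2 kcal/mol. The remaining level has a reaction energy in electronic energy between the separate, relaxed molecules of the two sides at PBE0-D3(BJ)/def2-TZVP//B3LYP-D3(BJ)/def2-SVP in the gas phase that comes to -112.6 kcal/mol.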